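Question: for the reaction `[NH:9]=[CH2:3].C[CH:5]([OH:6])[CH2:7]N>>C[CH:5]=[O:6].N[CH2:7][CH2:3][NH2:9]`, what would be forecast from the structures alone for the barrier, for the lengths of C3-C7 and H6-O6 at the saddle point and for the position of the transition state, and what does the calculation give for each?

The forecaster could see the drawn structures, the list of bonds that change, and the method that was to be used. It could see no energy, no length and no bond order. The structures are these. The reactants are the imine `[NH:9]=[CH2:3]` and the amino alcohol `C[CH:5]([OH:6])[CH2:7]N`. The products are the aldehyde `C[CH:5]=[O:6]` and the diamine `N[CH2:7][CH2:3][NH2:9]`. Between the two sides C3-C7 forms and N9-H6 forms, while C7-C5 breaks and H6-O6 breaks. C5-O6 rises to a double bond, and C3-N9 drops to a single bond. The reacting atoms N9, C3, C7, C5, O6 and H6 form a ring of six atoms at the transition state. The amino group on C7 and the methyl group on C5 stand outside that ring.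

The forecaster reasoned that the electron shift around the ring would be cyclic, and that no strong charge should build up on any atom. On the energy balance, the forecaster argued that a carbon-nitrogen double bond is traded for a carbon-oxygen double bond and an oxygen-hydrogen bond for a nitrogen-hydrogen bond, and that one carbon-carbon single bond would replace another. It reasoned that the net should be mildly downhill, so the transition state was expected to be central. For the barrier, the forecaster thought that a carbon-carbon sigma bond would have to break with scant help from polar groups, and that the imine would be only a moderate acceptor. For the new carbon-carbon bond, the forecaster assumed a separation of the kind it expected of carbon-carbon bond formation in pericyclic rings. The hydrogen was expected to stand roughly in the middle between O6 and N9, and the forecaster inferred its stretched H6-O6 distance from that.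

The RGD1 data set gives the saddle point and the energies: electronic energies at B3LYP-D3/TZVP in the gas phase, each side as the set optimised it, each molecule on its own. Ours, on the set's geometries, are the bond orders (Wiberg, IAO basis) and the IAO charges, at B3LYP-D3(BJ)/def2-SVP. The set assigned the saddle point to this reaction with a trained classifier, and it reports no path followed from it at a DFT level.

The geometry comes before the energies. For the new carbon-carbon contact the optimised saddle point has C3-C7 measuring 2.51 Å at the transition state. On this distance: the forecast of 2.15 Å for C3-C7 was 0.36 Å too short. The carbon-carbon bond that is given up appears as C7-C5 measuring 2.17 Å. The transferred hydrogen is placed by two distances, and the one to oxygen appears as H6-O6 measuring 1.50 Å. The forecast of 1.25 Å for H6-O6 was 0.25 Å too short. Its other distance is found as N9-H6 measuring 1.09 Å.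

The bond orders say how far each bond has changed in this one picture. For the two carbon-carbon bonds, C3-C7 stands at 27% of its change in bond order, and C7-C5 stands at 52% of its change in bond order. For the two bonds to hydrogen, N9-H6 stands at 73% of its change in bond order, and H6-O6 stands at 76% of its change in bond order. The two bonds that only change their order show up as C5-O6 with a bond order of 1.42 and C3-N9 with a bond order of 1.53. Over the ring, the four forming and breaking bonds have made 57% of their change in bond order on average, and the spread among the bonds is expressed by a synchronicity of 0.79 at the transition state. As to where the saddle point stands between the two sides, the blind forecast that the transition state would be central holds: the saddle point is central.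

The energies remain. Between reactants and products the data set has a reaction energy that comes to -9.2 kcal/mol. For the back reaction there is a reverse barrier above the separate products that comes to 61.4 kcal/mol. In the forward direction the calculation finds a 52.3 kcal/mol barrier above the separate reactants. For this quantity, the blind forecast of 36.0 kcal/mol for the barrier was 16.3 kcal/mol too low. A second calculation, at the more reliable ωB97M-V/def2-TZVP//B3LYP-D3(BJ)/def2-SVP and with each molecule at its lowest located minimum, gives this step a forward barrier of 64.1 kcal/mol.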